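Two new bonds to account for in `CC(=O)Oc1ccc([C:5]#[N+:1][S-:3])cc1.C[CH:9]=[CH2:2]>>CC(=O)Oc1ccc([C:5]2=[N:1][S:3][C@@H:9](C)[CH2:2]2)cc1`: C5-C2 and S3-C9. The step drawn here, read from left to right, is a 1,3-dipolar cycloaddition of a nitrile sulfide to an alkene. Note for later: neither of the old bonds between the reacting atoms breaks outright. C5-N1 is drawn triple in the nitrile sulfide and double in the product, and C2-C9 drops to a single bond.

Now the partners. The nitrile sulfide `CC(=O)Oc1ccc([C:5]#[N+:1][S-:3])cc1` has a three-atom chain: C5 triple-bonded to N1, and N1 singly bonded to S3, with a formal plus charge on N1 and a formal minus charge on S3. C5 also carries a benzene ring. At the para position of that ring stands an acetoxy group, an oxygen bearing an acetyl group. This ester group has no labelled atoms and takes no part in the bond changes as drawn. The alkene `[CH2:2]=[CH:9]C` is propene. C9 is its inner alkene carbon, bearing one hydrogen and the methyl group, and C2 is the methylene end, bearing two hydrogens. The pairing as drawn is worth writing down: C5 bonds to the methylene end C2, and S3 bonds to the methyl-bearing C9.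

The product `CC(=O)Oc1ccc([C:5]2=[N:1][S:3][C@@H:9](C)[CH2:2]2)cc1` has a new five-membered ring of C5, N1, S3, C9 and C2, and the formal charges are gone. C5 bears the aryl group and a double bond to N1, C2 is a ring methylene, and C9 bears the methyl group and one hydrogen as a stereocentre of defined configuration.

Barriers from the separated molecules, in electronic energy, in the gas phase, on geometries optimised at B3LYP-D3(BJ)/def2-SVP. Between M06-2X/def2-TZVP and ωB97M-V/def2-TZVP this step's barrier moves by -1.2 kcal/mol: from 10.8 kcal/mol to 9.6 kcal/mol. That move has a median of -1.4 kcal/mol in its class (453 steps computed alike) and runs from -2.0 kcal/mol to -0.9 kcal/mol in eight of ten: this step lies inside that span. Add the class's median to a barrier at M06-2X/def2-TZVP: in eight of ten or more of these steps the sum lay within 0.6 kcal/mol of the barrier at ωB97M-V/def2-TZVP; on a next step of the class allow for as much. Tried on this step: 9.4 kcal/mol expected, 9.6 kcal/mol found at ωB97M-V/def2-TZVP: off by 0.2 kcal/mol, inside the allowance.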